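How high is the barrier when the hydrogen on this cobalt complex moves onto its alkene? The drawing sets out the step: `[CoH:4]<-1(<-[C-:1]#[O+])(<-[C-]#[O+])(<-[CH:5](=[CH2:2]1)C/N=C1\S/C(C(N1C)=O)=C\c1ccc(OC)cc1)<-[C-]#[O+]>>[Co:4](<-[C-:1]#[O+])(<-[C-]#[O+])(<-[C-]#[O+])[CH2:2][CH2:5]C/N=C1\S/C(C(N1C)=O)=C\c1ccc(OC)cc1`. The step is a hydride shift from cobalt to the inner carbon of a bound alkene. At the start Co4 holds three carbon monoxide ligands. OrbMol v2 (a neural network potential) produced the energies and coordinates; OrbMol v2 was fitted to ωB97M-V/def2-TZVPD, and a small network trained at that level on similar steps corrected geometries and energies alike. Co4 also holds H4 and the side-on alkene C5-C2, and C5 carries a chain ending in a thiazolidinone ring with a methoxybenzylidene group.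

The forecaster had the drawing, the kind of step, the method and a note on the starting form, and no number. The forecaster reasoned that the alkene lay across the line to H4 and had to turn about its axis to the metal, with the carbonyls shifting to make room, and it judged that turn cheap, as three strong acceptors weaken back-donation. It expected the turn to merge into the migration as part of the climb. It judged the transfer intrinsically easy, the Co4-H4 bond being polarised and weak and the metal electron-poor through its carbonyls. It reasoned that H4 would go to C5 while cobalt kept the less hindered C2, and that the substituent on C5 added some crowding while the remote thiazolidinone mattered little. It judged the product, an unsaturated alkyl regaining part of its lost stabilisation through an agostic contact at C5, moderately downhill, as the new sigma bonds were offset by the lost coordination. It expected a tight four-centre saddle point, with Co4-H4 stretched only slightly and C5-H4 still long but clearly bonding.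

Barriers count from the starting minimum, in gas-phase electronic energy. The step passes through a saddle point 7.9 kcal/mol above the start. The barrier is that of a single starting conformer. Against that, for the barrier the guess was 9.0 kcal/mol, 1.1 kcal/mol too high. The second minimum sits 1.7 kcal/mol below the first, leaving 9.6 kcal/mol for the reverse step. Judged on the same scale, for the end minus the start the forecast stood at -7.0 kcal/mol, 5.3 kcal/mol too low.

Turning to the moving atoms, C5-H4 forms while Co4-H4 and Co4-C5 turn into an agostic contact. C5-H4 is 1.68 Å at the saddle and 1.17 Å in the second minimum; for C5-H4 at the saddle the guess was 1.62 Å, 0.06 Å too short. Co4-H4 goes from 1.47 Å in the first minimum to 1.49 Å at the transition state and to 1.75 Å in the second minimum; the guess for Co4-H4 at the transition state, 1.54 Å, was 0.05 Å too long. At the saddle point Co4-C5 measures 2.12 Å; it is 2.09 Å in the first minimum and 2.23 Å in the second minimum. C5-C2 comes to 1.40 Å in the transition structure, against 1.39 Å in the first minimum and 1.50 Å in the second minimum, and Co4-C2 runs from 2.06 Å in the transition structure to 1.97 Å in the second minimum. In the first minimum Co4-C1 is 1.83 Å, at the transition state 1.79 Å, in the second minimum 1.78 Å. The angle C2-Co4-H4 is 85° in the transition structure, and the angle Co4-H4-C5 is 84° at the saddle. The alkene starts turned across the bond from Co4 to H4 and has not fully lined up at the saddle point. At the start C1 stands opposite H4 on Co4, and at the end it stands beside H4. The drawing omits it, but at the end H4 and C5 are still held by Co4, an agostic contact.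

The complex was taken as a singlet at all three points. The electronic energies contain no zero-point energy, and a hydrogen moves in this step. Forms with the ligands rearranged were not computed. No other reactive group of the molecule was examined. Just this step of the cycle was calculated. The calculation did not choose which carbon ends on cobalt; the drawing set it.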